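Which atoms join when these two molecules meet, and what does this one step tell me about a further step of its class?

Let us start from the drawing and from the groups that sit on its reacting atoms: `COC(=O)[C:3]#[N+:9][N-:2]C.c1coc([C:7]#[N:8])n1>>COC(=O)[c:3]1[n:9][n:2](C)[c:7](-c2ncco2)[n:8]1`. As drawn, from left to right, this step is a 1,3-dipolar cycloaddition of a nitrile imine to a nitrile.

The nitrile imine is built on a chain of three atoms, C3, N9 and N2. C3 carries a methyl ester group through the carbonyl carbon of that group, and a triple bond joins C3 to N9. N9 bears a formal positive charge. N2 bears a formal negative charge and carries a methyl group. The nitrile partner has its cyano group in C7 and N8, also joined by a triple bond. C7 is attached to the ring carbon that lies between the ring oxygen and the ring nitrogen of an oxazole. That oxazole is a ring of five atoms. N8 stands at the end of the molecule and has no other neighbour.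

The right side is one molecule, a triazole, with a ring of five atoms: three nitrogens and two carbons, in the sequence C3, N9, N2, C7, N8. Two bonds form, as C3-N8 forms and N2-C7 forms. No bond breaks as drawn. C3-N9 and N8-C7 are triple bonds on the left and ring bonds on the right. The formal charges on N9 and N2 are absent from the product. N2 has three neighbours there: N9, C7 and its methyl carbon. N8 is the shared neighbour of the two ring carbons, and these carry the ester group and the oxazole ring.

A reaction energy is the difference between the separate, relaxed molecules of the two sides; both levels are run on one set of geometries, from B3LYP-D3(BJ)/def2-SVP; the energies are electronic, in the gas phase. This step's reaction energy is -89.1 kcal/mol at B3LYP-D3(BJ)/def2-SVP and -79.9 kcal/mol at B3LYP-D3(BJ)/def2-TZVP: a shift of +9.2 kcal/mol. For this class (63 counted steps), shifts run from +8.1 kcal/mol to +10.5 kcal/mol in eight cases of ten, with a median of +9.2 kcal/mol; this step, one of those counted, lies inside that span. Given a further step of the class, the estimate of the reaction energy at B3LYP-D3(BJ)/def2-TZVP is the value at B3LYP-D3(BJ)/def2-SVP plus 9.2 kcal/mol; the margin is 1.3 kcal/mol (how far the span above reaches from its median); what the margin covers is the shift's spread among the counted steps, not the error of either level. Worked on this step, -89.1 kcal/mol plus 9.2 kcal/mol makes -79.9 kcal/mol: the value at B3LYP-D3(BJ)/def2-TZVP, to the tenth.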